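`C[C:4]#[N+:2][S-:1].c1coc([C:3]2=[CH:7]CCC2)n1`

What has to be made and broken at C4-C3, S1-C7, C4-N2 and C3-C7 in `C[C:4]#[N+:2][S-:1].c1coc([C:3]2=[CH:7]CCC2)n1>>C[C:4]1=[N:2][S:1][C@@H:7]2CCC[C@:3]12c1ncco1`? As drawn, from left to right, this step is a 1,3-dipolar cycloaddition of a nitrile sulfide to an alkene. Two bonds form, C4-C3 and S1-C7, and each joins an end of the nitrile sulfide to an end of the alkene. The nitrile sulfide `C[C:4]#[N+:2][S-:1]` has three reacting atoms in a row: C4, N2 and S1. C4 carries a methyl group and a triple bond to N2. N2 carries the formal positive charge and is joined to S1 by a single bond. S1 is the terminal atom and carries the formal negative charge. The alkene `c1coc([C:3]2=[CH:7]CCC2)n1` is a cyclopentene: C3-C7 is its double bond, and three methylene groups complete the ring. C3 bears an oxazole ring, attached through the carbon that stands between the ring oxygen and the ring nitrogen. C7 bears one hydrogen. The new bonds therefore link C4 to the alkene carbon with the oxazole ring and S1 to the alkene carbon with the hydrogen. C3-C7 drops to a single bond, and C4-N2, triple in the nitrile sulfide, is a double bond in the product. Both of these are changes of order, and nothing breaks. The product `C[C:4]1=[N:2][S:1][C@@H:7]2CCC[C@:3]12c1ncco1` has a new five-membered ring of C4, N2, S1, C7 and C3, fused to the carbocycle through C3-C7, and it has no formal charges. C3 now bears C4, C7, the oxazole ring and a methylene group; C7 bears S1, C3, a methylene group and its hydrogen. On geometries from B3LYP-D3(BJ)/def2-SVP throughout: electronic energies in the gas phase, with barriers from the separated molecules. -2.1 kcal/mol: by so much this step's barrier moves from M06-2X/def2-TZVP, 8.7 kcal/mol, to ωB97M-V/def2-TZVP, 6.6 kcal/mol. In its class, 453 steps computed alike, the same change comes to -1.4 kcal/mol in the median and to between -2.0 kcal/mol and -0.9 kcal/mol in eight of ten: this step lies under the lower end of that span. Add the class's median to a barrier at M06-2X/def2-TZVP: in eight of ten or more of these steps the sum lay within 0.6 kcal/mol of the barrier at ωB97M-V/def2-TZVP; on a next step of the class allow for as much. Tried on this step: 7.3 kcal/mol expected, 6.6 kcal/mol found at ωB97M-V/def2-TZVP: off by 0.7 kcal/mol, outside the allowance.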